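On seeing the ring `[H]/N=C1/CCCO1` set beside `C=CC` and `N=C=O`, the forecaster pictured one cyclic event in which electrons would shift around an array of six atoms. The labelled reaction is `[H]/N=[C:4]1\[O:6][CH2:2][CH2:1][CH2:8]1>>[CH3:2][CH:1]=[CH2:8].N=[C:4]=[O:6]`. Read off the drawn structures, C1-H1 breaks and C2-H1 forms, which places the hydrogen on the neighbouring carbon. C4-C8 breaks and C2-O6 breaks, which opens the five-membered ring at two places. C8-C1 rises to a double bond in the product alkene.

The forecaster reasoned that the imino nitrogen and the developing carbon-oxygen double bond should ease the stretching of the bond between the imidate carbon and its ring neighbour. It reasoned that this cleavage would therefore stand somewhat further advanced than the hydrogen transfer, and it expected a correspondingly stretched distance there. The forecaster thought the hydrogen transfer would be the costly part, since a saturated carbon should not readily give up a hydrogen to another saturated carbon. The forecaster pictured the hydrogen bridging the two carbons at roughly equal shares, and it expected the breaking bond to hydrogen to be stretched accordingly. For the barrier, the forecaster assumed a height typical of thermal fragmentations of this type without an acidifying group at the donor carbon. The forecaster judged that the transition state would be central.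

The data set of Grambow, Pattanaik and Green reports no path followed down from this saddle point; it checked that the motion of the imaginary mode fits the bonds that change. The saddle point and the energies at B97-D3/def2-mSVP are the set's: electronic energies in the gas phase, each side as the set optimised it, the molecules of a side together as one complex. Ours, at B3LYP-D3(BJ)/def2-SVP on the set's geometries, are the bond orders (Wiberg, IAO basis), the IAO charges and any energy named at that level.

The geometry of the saddle point comes next, where the reacting atoms form a ring of six atoms. The calculation gives C2-H1 at 1.35 Å and C1-H1 at 1.34 Å and C4-C8 at 1.67 Å and C2-O6 at 2.43 Å at the transition state. For reference, the reactant has C4-C8 at 1.52 Å in the reactant and C2-O6 at 1.45 Å. On the two bonds to the hydrogen: C2-H1 at the transition state, 1.35 Å, and C1-H1, 1.34 Å, are about the same. Their bond orders are given as C2-H1 with a bond order of 0.45 at the transition state and C1-H1 with a bond order of 0.45.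

The two ring bonds that break can be set against each other in the same picture: the bond order of C4-C8 at the transition state, 0.73, is larger than that of C2-O6, 0.20. In terms of shares, C2-O6 has made 79% of its change in bond order at the transition state, and C4-C8 has made 26% of its change in bond order. Relative to the hydrogen transfer, C1-H1 is further along than C4-C8 at the transition state, and C2-O6 is further along than C1-H1 at the transition state. The forecaster's guess that the C4-C8 cleavage would be further advanced than the hydrogen transfer does not hold. The charges speak to the oxygen that C2 gives up: the calculation assigns O6 with a charge of -0.36 e in the reactant and O6 with a charge of -0.54 e at the transition state. Over all four bonds, the four forming and breaking bonds have made 51% of their change in bond order on average.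

Now the energies. The calculation gives a barrier of 77.1 kcal/mol above the reactant. The two sides are related by a reaction energy of 2.6 kcal/mol. The back reaction faces a 74.4 kcal/mol reverse barrier above the products' complex.

The verdicts can be taken item by item. On the bond from the donor carbon to the hydrogen: the blind forecast of 1.38 Å for C1-H1 at the transition state was 0.04 Å too long, which counts as a hit. On the carbon-carbon bond at the imidate carbon: the forecast of 2.15 Å for C4-C8 was 0.48 Å too long. On the position of the saddle point: the blind forecast that the transition state would be central holds: this is a central transition state. On the height: the blind forecast of 46.0 kcal/mol for the barrier was 31.1 kcal/mol too low.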